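Which bonds do you have to make, and which do you have to break, to get from left to right in `CC(=O)/[CH:7]=[N+:5](/C)[O-:8].FC(F)(F)C(F)(F)[CH:3]=[CH2:1]>>CC(=O)[C@@H:7]1[N:5](C)[O:8][CH2:1][C@H:3]1C(F)(F)C(F)(F)F`? As drawn, from left to right, this step is a 1,3-dipolar cycloaddition of a nitrone to an alkene.

You have two bonds to make: C7-C3 and O8-C1. And what is gone? No pair of atoms bonded on the left comes apart on the right. What you lose are two double bonds: C7-N5 drops to a single bond, and C3-C1 drops to a single bond.

Now, what is each molecule? On the left you have the nitrone, with the atoms C7, N5 and O8 in a row. C7 carries one hydrogen and an acetyl group. N5 carries a methyl group and a formal positive charge, and O8, bonded to N5 alone, carries a formal negative charge. And its partner? The alkene has a methylene end at C1, while C3 carries one hydrogen and a pentafluoroethyl group.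

What do you find on the right? You find one neutral molecule with a five-membered ring of three carbons, one nitrogen and one oxygen; walk round it and you meet C7, N5, O8, C1 and C3 in turn. N5 now has three single bonds, to C7, to O8 and to its methyl group, and neither N5 nor O8 carries a formal charge. C1 is a ring methylene, and both C7 and C3 are drawn as stereocentres.

The geometries come from B3LYP-D3(BJ)/def2-SVP and stay the same at both levels; a reaction energy is the difference between the separate, relaxed molecules of the two sides; all energies are electronic energies in the gas phase. From M06-2X/def2-TZVP to ωB97M-V/def2-TZVP this step's reaction energy goes from -32.5 kcal/mol to -34.5 kcal/mol: a shift of -2.0 kcal/mol. For this class (482 counted steps), the shift has its median at -1.6 kcal/mol; -2.5 kcal/mol to -0.8 kcal/mol holds eight of ten; among those counted, this step lies inside that span. With a further step of this class in hand, the reaction energy at ωB97M-V/def2-TZVP is estimated as the one at M06-2X/def2-TZVP less 1.6 kcal/mol, usually to within 0.9 kcal/mol, that span's farthest reach from its median; it is the shift's spread that the margin measures: how near either level comes to the true value is another matter. On this step: -32.5 kcal/mol less 1.6 kcal/mol gives -34.1 kcal/mol; the value computed at ωB97M-V/def2-TZVP is -34.5 kcal/mol; the difference, 0.4 kcal/mol, is inside the margin.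

How often such an estimate holds was counted on some computed cases of the class; for further cases it may hold less often.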